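`[CH3:5][OH:4].COC[C:1](c1cccc(Cl)c1)=[O:8]`

Two bonds have to be made, H5-C1 and H4-O8, and two have to be broken, H5-C5 and O4-H4, in the step `[CH3:5][OH:4].COC[C:1](c1cccc(Cl)c1)=[O:8]>>[CH2:5]=[O:4].COC[C@H:1](c1cccc(Cl)c1)[OH:8]`. The step drawn here, read from left to right, is an uncatalysed transfer of two hydrogens from an alcohol to a carbonyl group. The alcohol is methanol, `[CH3:5][OH:4]`: C5 carries three hydrogens, H5 among them, and a single bond joins C5 to O4, which carries H4. The partner is the ketone `COC[C:1](=[O:8])c1cccc(Cl)c1`, in which a double bond joins C1 to O8. C1 carries no hydrogen and has two further neighbours. One is the methylene carbon of a methoxymethyl group, whose ether oxygen stands one atom away from C1 on that chain. The other is a benzene ring, attached directly, with a chlorine atom at the meta position relative to C1. C5-O4 rises to a double bond, and C1-O8 drops to a single bond. The products are formaldehyde, `[CH2:5]=[O:4]`, and the secondary alcohol `COC[C@@H:1]([OH:8])c1cccc(Cl)c1`, where C1 now bears the former H5 and a hydroxyl group made of O8 and the former H4, and is a stereocentre, drawn in one configuration. Both barriers count from the separated molecules, at B3LYP-D3(BJ)/def2-SVP in the gas phase, with geometries and harmonic frequencies of that level; in this class two molecules meet at the saddle point. The zero-point energy is the vibrational energy left at absolute zero; the saddle point's share less the starting point's is added to the electronic barrier. For this step the calculation gives 22.1 kcal/mol in electronic energy and 19.1 kcal/mol with zero-point energy: its correction is -3.0 kcal/mol. -2.4 kcal/mol is the median correction over 131 of the class's steps, and -2.9 kcal/mol to -2.0 kcal/mol holds four in five of them; the step told here lies under that range. Taking 2.4 kcal/mol off the electronic barrier of each of these steps gave the one with zero-point energy to within 0.5 kcal/mol in at least four cases in five: the margin to keep. Checked on this step itself: 19.7 kcal/mol from the rule, 19.1 kcal/mol from the calculation, a distance of 0.6 kcal/mol, outside the margin. B3LYP-D3(BJ)/def2-SVP puts this step's electronic barrier too low: on the same geometries ωB97M-V/def2-TZVP gives 30.8 kcal/mol.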